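`COC(=O)C[N+:9](=[CH2:1])[O-:8].CN(C)[C:5]#[N:4]`

C1-N4 and O8-C5 are the two bonds we have to make in `COC(=O)C[N+:9](=[CH2:1])[O-:8].CN(C)[C:5]#[N:4]>>COC(=O)C[N:9]1[CH2:1][N:4]=[C:5](N(C)C)[O:8]1`. We break no bond outright, but C1-N9 drops to a single bond and N4-C5 drops to a double bond. The step drawn here, read from left to right, is a 1,3-dipolar cycloaddition of a nitrone to a cyano group. To keep the two molecules apart on the board, partner A is `[CH2:1]=[N+:9]([O-:8])CC(=O)OC`, which bears C1, O8 and N9, and partner B is `CN(C)[C:5]#[N:4]`, which bears N4 and C5.

Now let us look at what sits around the reacting atoms. N9 carries a formal positive charge and O8 a formal negative one, and C1 is a bare methylene end. N9 also bears a methylene that leads on to the ester group, while C5 bears the dimethylamino group. In the drawn product, N9, C1, N4, C5 and O8 make a five-membered ring.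

We have some questions to put. Which of C1-N4 and O8-C5 has come further at the saddle point? Which partner gives up electrons? What does it cost to bend each partner into shape?

Let us take the geometry to begin with. The optimised saddle point has C1-N4 at 2.09 Å and O8-C5 at 2.04 Å at the transition state. The closed ring has a C1-N4 distance of 1.45 Å at the product end of the path and an O8-C5 distance of 1.38 Å. Those are distances, and we want progress too. By bond order is meant the Wiberg bond order in the IAO basis, by charge the IAO charge, at B3LYP-D3(BJ)/def2-SVP. C1-N4 stands at 34% of its change in bond order at the transition state, and O8-C5 stands at 31% of its change in bond order. C1-N4 and O8-C5 are about equally far along at the transition state, with a synchronicity of 0.96 at the transition state. Among the existing bonds we find a bond order of 1.43 for C1-N9 at the transition state and a bond order of 2.32 for N4-C5. The saddle point is early, and along the path the bonds change in one stage.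

What motion carries us across? The saddle point has a single imaginary frequency of 368i cm-1, and of the stretching of the two forming bonds in the imaginary mode, C1-N4 makes up 58%.

Next we follow the electrons. Partner A has given up 0.05 e of charge at the transition state, and partner B has taken up 0.05 e of charge at the transition state. On the orbital side of the board, the gap from the HOMO of partner A to the LUMO of partner B at B3LYP-D3(BJ)/def2-SVP, 7.3 eV, is larger than the gap from the HOMO of partner B to the LUMO of partner A at B3LYP-D3(BJ)/def2-SVP, 5.7 eV.

Now we can turn to the energies. Energies are given in electronic energy at ωB97M-V/def2-TZVP//B3LYP-D3(BJ)/def2-SVP in the gas phase and a barrier is counted from the complex of the two partners, unless something else is named. How high is the climb? The calculation gives a barrier of 16.4 kcal/mol in electronic energy above the complex of the two partners at ωB97M-V/def2-TZVP//B3LYP-D3(BJ)/def2-SVP in the gas phase. As for the cost of bending, the electronic distortion energy of partner A at B3LYP-D3(BJ)/def2-SVP in the gas phase, 17.4 kcal/mol, is larger than that of partner B, 10.0 kcal/mol. Against that cost stands an electronic interaction energy of -25.5 kcal/mol between the two distorted partners at the transition state at B3LYP-D3(BJ)/def2-SVP in the gas phase.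

Where does the step end? The path closes with a reaction energy of -32.6 kcal/mol in electronic energy between the minima at the two ends of the path at ωB97M-V/def2-TZVP//B3LYP-D3(BJ)/def2-SVP in the gas phase.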